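How far does the barrier of the step `C[C:7]([CH:9]=[CH2:5])=[CH2:2].Clc1ccccc1[CH:4]=[O:1]>>C[C:7]1=[CH:9][CH2:5][C@@H:4](c2ccccc2Cl)[O:1][CH2:2]1` differ from level to level when the saddle point and the minima stay as they were optimised at a single level?

The ring of atoms in which the bonds change runs C5, C9, C7, C2, O1, C4 and back to C5, and at the saddle point, which is the endo one, these reacting atoms form a ring of six. In the drawn reactants, C5 and C2 are the two methylene ends of the diene. C5 is bonded to C9, C2 is bonded to C7, and C7 also carries the methyl group. The other molecule brings a carbonyl group, with C4 double-bonded to O1, and C4 carries a benzene ring that has a chlorine atom on the carbon next to the point of attachment. Reading the two sides, C5-C4 forms and C2-O1 forms. C5-C9 drops to a single bond, C7-C2 drops to a single bond, C4-O1 drops to a single bond, and C9-C7 rises to a double bond. The product holds a six-membered ring with O1 in it, the methyl group stays on C7, and the chlorophenyl group stays on C4.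

The step drawn here, read from left to right, is a hetero-Diels-Alder reaction of a diene with a heterodienophile.

What stays open cannot be read from the drawing. How high does the saddle point stand above the separated molecules? What reaction energy goes with it? And what does each further level make of the same structures?

The saddle point and the minima on both sides were optimised at B3LYP-D3(BJ)/def2-SVP, and every other level here is a single point on those geometries. Here the level is B3LYP-D3(BJ)/def2-SVP in the gas phase, energies are told in electronic energy and a barrier is measured from the separated molecules, save where something else is named. The calculation gives an 18.7 kcal/mol barrier above the separated molecules, in electronic energy at B3LYP-D3(BJ)/def2-SVP in the gas phase. With it goes a reaction energy that comes to -25.7 kcal/mol between the separate, relaxed molecules of the two sides, in electronic energy at B3LYP-D3(BJ)/def2-SVP in the gas phase.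

What does PBE0-D3(BJ)/def2-SVP give on these geometries? On those same geometries the step has a 16.5 kcal/mol barrier above the separated molecules, in electronic energy at PBE0-D3(BJ)/def2-SVP//B3LYP-D3(BJ)/def2-SVP in the gas phase. Beside it stands a reaction energy that comes to -34.7 kcal/mol between the separate, relaxed molecules of the two sides, in electronic energy at PBE0-D3(BJ)/def2-SVP//B3LYP-D3(BJ)/def2-SVP in the gas phase. In electronic energy in the gas phase, the change from B3LYP-D3(BJ)/def2-SVP to PBE0-D3(BJ)/def2-SVP//B3LYP-D3(BJ)/def2-SVP lowers the barrier, counted from the separated molecules, by 2.2 kcal/mol.

Then the basis set changes: what does PBE0-D3(BJ)/def2-TZVP give? Here the step has a 19.5 kcal/mol barrier above the separated molecules, in electronic energy at PBE0-D3(BJ)/def2-TZVP//B3LYP-D3(BJ)/def2-SVP in the gas phase. Its companion is a reaction energy that comes to -29.5 kcal/mol between the separate, relaxed molecules of the two sides, in electronic energy at PBE0-D3(BJ)/def2-TZVP//B3LYP-D3(BJ)/def2-SVP in the gas phase. In electronic energy in the gas phase, the change from B3LYP-D3(BJ)/def2-SVP to PBE0-D3(BJ)/def2-TZVP//B3LYP-D3(BJ)/def2-SVP moves the barrier, counted from the separated molecules, by 0.8 kcal/mol: the two values count as about the same.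

Two levels remain. What comes out at M06-2X/6-31G(d)? On the same geometries the step shows a 20.9 kcal/mol barrier above the separated molecules, in electronic energy at M06-2X/6-31G(d)//B3LYP-D3(BJ)/def2-SVP in the gas phase. Alongside it the step has a reaction energy that comes to -32.0 kcal/mol between the separate, relaxed molecules of the two sides, in electronic energy at M06-2X/6-31G(d)//B3LYP-D3(BJ)/def2-SVP in the gas phase. In electronic energy in the gas phase, the change from B3LYP-D3(BJ)/def2-SVP to M06-2X/6-31G(d)//B3LYP-D3(BJ)/def2-SVP raises the barrier, counted from the separated molecules, by 2.2 kcal/mol.

And at ωB97X-D/6-311+G(d,p)? On those geometries the step shows a 24.5 kcal/mol barrier above the separated molecules, in electronic energy at ωB97X-D/6-311+G(d,p)//B3LYP-D3(BJ)/def2-SVP in the gas phase. Next to it stands a reaction energy that comes to -26.4 kcal/mol between the separate, relaxed molecules of the two sides, in electronic energy at ωB97X-D/6-311+G(d,p)//B3LYP-D3(BJ)/def2-SVP in the gas phase. In electronic energy in the gas phase, the change from B3LYP-D3(BJ)/def2-SVP to ωB97X-D/6-311+G(d,p)//B3LYP-D3(BJ)/def2-SVP raises the barrier, counted from the separated molecules, by 5.8 kcal/mol.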